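Let us write the step on the board: `O=[N+]([O-])/[C:3]([CH3:5])=[CH:1]/[CH:6]=[O:2]>>O=[N+]([O-])[C:3](=[CH2:5])/[CH:1]=[CH:6]\[OH:2]`. H5-O2 has to form and H5-C5 has to break. H5 starts on the methyl carbon C5 and ends on the carbonyl oxygen O2.

As drawn, from left to right, this step is a [1,5] sigmatropic shift of hydrogen from a methyl group, cis to the carbonyl group, to the oxygen of an enone or enal, giving a dienol.

Let us trace the chain that joins the two ends. C5 is bonded to C3, C3 carries the nitro group and is double-bonded to C1, C1 is joined to C6, and C6 is the carbonyl carbon that holds O2. The drawing rearranges along that chain. C5-C3 rises to a double bond. C3-C1 drops to a single bond. C1-C6 rises to a double bond. C6-O2 drops to a single bond. The nitro group is drawn alike on both sides. We end with a methylene end at C5 and a hydroxyl group at O2.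

Now we come to what the drawing leaves open. How high is the saddle point between these two structures? What does each change of level do to that height? And how much energy lies between reactant and product?

The saddle point and the minima on both sides are optimised at B3LYP-D3(BJ)/def2-SVP, and every other level we look at is a single point on those structures. The level is B3LYP-D3(BJ)/def2-SVP in the gas phase, the energies are given in electronic energy and a barrier is counted from the reactant at its lowest located minimum, unless something else is named.

We take the shifts before the barriers themselves. We begin with the dispersion term: at B3LYP-D3(BJ)/def2-SVP, in electronic energy, the D3(BJ) dispersion term moves the barrier, counted from the reactant at its lowest located minimum, by 0.4 kcal/mol: the two values count as about the same. Turning to another functional and another basis set, in electronic energy in the gas phase, the change from B3LYP-D3(BJ)/def2-SVP to M06-2X/6-311+G(d,p)//B3LYP-D3(BJ)/def2-SVP raises the barrier, counted from the reactant at its lowest located minimum, by 2.3 kcal/mol. On the next line of the board, in electronic energy in the gas phase, the change from B3LYP-D3(BJ)/def2-SVP to PBE0-D3(BJ)/def2-SVP//B3LYP-D3(BJ)/def2-SVP lowers the barrier, counted from the reactant at its lowest located minimum, by 1.7 kcal/mol. Two lines remain, with one functional and two basis sets. With the first of them, in electronic energy in the gas phase, the change from B3LYP-D3(BJ)/def2-SVP to ωB97X-D/6-311+G(d,p)//B3LYP-D3(BJ)/def2-SVP raises the barrier, counted from the reactant at its lowest located minimum, by 2.9 kcal/mol. With the second, in electronic energy in the gas phase, the change from B3LYP-D3(BJ)/def2-SVP to ωB97X-D/def2-TZVP//B3LYP-D3(BJ)/def2-SVP raises the barrier, counted from the reactant at its lowest located minimum, by 2.6 kcal/mol.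

What are the barriers themselves, taken in that same order of levels? Level after level on the same structures (the saddle point and the minima on both sides, from B3LYP-D3(BJ)/def2-SVP), the barrier in electronic energy above the reactant at its lowest located minimum in the gas phase reads 28.4 kcal/mol at B3LYP-D3(BJ)/def2-SVP, 28.8 kcal/mol at B3LYP/def2-SVP, 30.7 kcal/mol at M06-2X/6-311+G(d,p), 26.7 kcal/mol at PBE0-D3(BJ)/def2-SVP, 31.3 kcal/mol at ωB97X-D/6-311+G(d,p) and 31.0 kcal/mol at ωB97X-D/def2-TZVP.

Now the other end of the path, the structure with the former H5 on O2, and again we go down the same column. At the head of the column the calculation has a reaction energy of 4.9 kcal/mol in electronic energy between the reactant and the product, each at its lowest located minimum at B3LYP-D3(BJ)/def2-SVP in the gas phase. Beside it stands a reaction energy of 5.1 kcal/mol in electronic energy between the reactant and the product, each at its lowest located minimum at B3LYP/def2-SVP//B3LYP-D3(BJ)/def2-SVP in the gas phase. Then comes a reaction energy of 5.1 kcal/mol in electronic energy between the reactant and the product, each at its lowest located minimum at M06-2X/6-311+G(d,p)//B3LYP-D3(BJ)/def2-SVP in the gas phase. The next line carries a reaction energy of 4.4 kcal/mol in electronic energy between the reactant and the product, each at its lowest located minimum at PBE0-D3(BJ)/def2-SVP//B3LYP-D3(BJ)/def2-SVP in the gas phase. After that we write a reaction energy of 7.0 kcal/mol in electronic energy between the reactant and the product, each at its lowest located minimum at ωB97X-D/6-311+G(d,p)//B3LYP-D3(BJ)/def2-SVP in the gas phase. The column closes with a reaction energy of 7.0 kcal/mol in electronic energy between the reactant and the product, each at its lowest located minimum at ωB97X-D/def2-TZVP//B3LYP-D3(BJ)/def2-SVP in the gas phase.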